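Start with the drawing and the groups around the reacting atoms: `C[C:7](=[CH:4][CH-:6][N+:9](c1ccc(Br)cc1)=[CH2:10])[CH3:5]>>C[C:7](/[CH:4]=[CH:6]\[N:9](c1ccc(Br)cc1)[CH3:10])=[CH2:5]`. The step drawn here, read from left to right, is a [1,6] shift of hydrogen from a methyl group, cis to the dipole on the far carbon of the vinyl group, to the methylene end of a vinyl azomethine ylide, giving an N-methyl-1-aminodiene. C5 is a methyl carbon on C7, and H5 is one of its three hydrogens. C7 bears a second methyl group and is double-bonded to C4. C4 is joined to C6, which carries one hydrogen and the formal negative charge. C6 is bonded to N9, which holds the formal positive charge and a phenyl ring with bromine para to the nitrogen. N9 is double-bonded to C10, a methylene carbon with two hydrogens. The chain C5, C7, C4, C6, N9, C10 links the carbon that gives up H5 to the carbon that takes it. The H5-C5 bond breaks and the H5-C10 bond forms. C5-C7 rises to a double bond, C7-C4 drops to a single bond, C4-C6 rises to a double bond, and N9-C10 drops to a single bond. The product has no formal charges: N9 bears the new methyl group C10, C5 is a terminal methylene, and C7 and N9 stand cis across C4-C6. One level throughout, B3LYP-D3(BJ)/def2-SVP, gas phase, geometries and harmonic frequencies included; in this class one molecule passes through the saddle point; each barrier is taken from the reactant at its lowest located minimum. The zero-point energy is the vibrational energy left at absolute zero; the saddle point's share less the starting point's is added to the electronic barrier. On this step a correction of -1.3 kcal/mol links the electronic barrier, 4.1 kcal/mol, to the barrier with zero-point energy, 2.8 kcal/mol. Four in five of 127 counted steps of the class show a correction from -2.1 kcal/mol to -1.2 kcal/mol, median -1.6 kcal/mol; this step's correction lies inside that range. On a further step of the class take 1.6 kcal/mol off the electronic barrier and keep a margin of 0.5 kcal/mol: that held in at least four of five counted steps. On this step the rule predicts 2.5 kcal/mol, the calculation finds 2.8 kcal/mol, 0.3 kcal/mol away, inside the margin.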